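Two bonds have to break in `O=[C:9]1[CH2:8][CH2:3][C@@H:5]1c1ccncc1>>O=[C:9]=[CH2:8].c1cc([CH:5]=[CH2:3])ccn1`, C8-C3 and C5-C9, and the two other bonds of the ring, C8-C9 and C3-C5, each rise to a double bond. As drawn, from left to right, this step is a [2+2] cycloreversion of a cyclobutanone to a ketene and an alkene. The reactant is a cyclobutanone whose four-membered ring runs from C9 through C8, C3 and C5 and back to C9. C9 is the carbonyl carbon: it carries the oxygen atom by a double bond and bears no hydrogen. C8 and C3 are methylene carbons, each with two hydrogens. C5 carries one hydrogen and a pyridine ring, and it is the one stereocentre of the molecule as drawn. The pyridine ring is joined to C5 through the carbon opposite its nitrogen atom; that nitrogen bears no hydrogen and no formal charge, and the pyridine ring has no other substituent. C8 and C5 are the two ring neighbours of C9, and C3 lies across the four-membered ring from C9. The two bonds that break, C8-C3 and C5-C9, are opposite edges of that ring, and no bond forms between atoms that start unbonded. Every hydrogen stays on its carbon, the oxygen stays on C9 and the pyridine ring stays on C5. The one neutral molecule gives two neutral molecules, and its nine carbon atoms divide into two and seven. In the ketene, C9 bears the oxygen and a double bond to C8, now a terminal methylene. In the alkene, C5 bears its hydrogen, the pyridine ring and a double bond to C3, also a terminal methylene, and the stereocentre at C5 is gone.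

In this class one molecule passes through the saddle point; level, geometries and harmonic frequencies: B3LYP-D3(BJ)/def2-SVP; an ideal gas, 298.15 K, 1 atm; barriers count from the reactant at its lowest located minimum. The Gibbs free energy of activation is the electronic barrier plus the changes in zero-point energy and thermal enthalpy, plus the entropy term, which is minus the temperature times the change in entropy. This reaction's barrier: 53.0 kcal/mol in electronic energy, 50.8 kcal/mol in free energy; the correction is -2.2 kcal/mol. In the 44 reactions counted for this class the median correction is -1.9 kcal/mol, four in five from -2.7 kcal/mol to -1.4 kcal/mol; here it lies inside that range. Among these reactions a correction of -1.9 kcal/mol brought the electronic barrier to the one in free energy, within a margin of 0.8 kcal/mol, in at least four cases in five. For this reaction the median correction gives 51.1 kcal/mol, the computed barrier 50.8 kcal/mol: a gap of 0.3 kcal/mol, inside the margin.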